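Bonds to make and break in `C[N+:8](=[CH2:2])[N-:5]C(=O)C(F)(F)F.Br[C:6]#[CH:7]>>C[N:8]1[CH2:2][C:6](Br)=[CH:7][N:5]1C(=O)C(F)(F)F`: C2-C6 and N5-C7 form, and no atom leaves its partner. The step drawn here, read from left to right, is a 1,3-dipolar cycloaddition of an azomethine imine to an alkyne.

Notes on the left side. The first molecule is an open chain of the methylene carbon C2, nitrogen N8 and nitrogen N5. C2 carries two hydrogens and is double-bonded to N8. N8 carries a methyl group and the formal positive charge. N5 carries the formal negative charge and a trifluoroacetyl group. The second molecule is the alkyne, with a triple bond between C6 and C7. C6 bears a bromine and C7 bears a hydrogen.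

Now the right side. The product is one neutral molecule, a five-membered ring with two adjacent nitrogens. C2 is bonded to C6, the carbon with the bromine. N5, the nitrogen with the trifluoroacetyl group, is bonded to C7, the carbon with the hydrogen. C2-N8 drops to a single bond. C6-C7, triple in the alkyne, is a double bond in the ring. N5 and N8 carry no formal charge here.

The energies are electronic, in the gas phase; only the level of the energy changes: the geometries are those of B3LYP-D3(BJ)/def2-SVP; a reaction energy is the difference between the separate, relaxed molecules of the two sides. At M06-2X/def2-TZVP this step's reaction energy is -60.6 kcal/mol; at ωB97M-V/def2-TZVP it is -64.1 kcal/mol; that is a shift of -3.5 kcal/mol. For this class (137 counted steps), the same change of level shifts the reaction energy by -3.2 kcal/mol in the median, by -4.0 kcal/mol to -2.5 kcal/mol in eight of ten; this step, one of those counted, lies inside that span. On a further step of the class, the reaction energy at ωB97M-V/def2-TZVP is estimated as the one at M06-2X/def2-TZVP less 3.2 kcal/mol, give or take 0.8 kcal/mol, as far as that span reaches from the median; that margin is on the change of level alone. On this step: -60.6 kcal/mol less 3.2 kcal/mol gives -63.8 kcal/mol, where ωB97M-V/def2-TZVP gives -64.1 kcal/mol, 0.3 kcal/mol away, inside the margin.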